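I read the groups off the drawing first: `CN(C)C(=O)[C:7](=[CH2:5])[CH2:4][O:2][C:8]#[N:1]>>CN(C)C(=O)[C:7]([CH2:5][N:1]=[C:8]=[O:2])=[CH2:4]`. C7 carries the dimethylamide group. C7 is doubly bonded to C5 and singly bonded to C4. C4 carries O2. O2 is tied to C8, and C8 is triple-bonded to N1. So the chain runs N1, C8, O2, C4, C7, C5, with N1 at one end and C5 at the other. In the product, C5 carries N1, and C8 is double-bonded to both N1 and O2.

I commit to the bond changes. N1-C5 forms. O2-C4 breaks. C4-C7 rises to a double bond. C7-C5 drops to a single bond. C8-O2 rises to a double bond. At the transition state the reacting atoms form a ring of six atoms.

As drawn, from left to right, this step is a [3,3]-sigmatropic rearrangement of an allylic cyanate or thiocyanate to an isocyanate or isothiocyanate.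

Now the height of the climb. The forecaster reasoned that the dimethylamide group would make the alkene electron-poor. It mistakenly thought that the attack of N1 at C5 would be less welcome, though the amide in fact makes C5 more electrophilic and so more open to a nucleophile. It reasoned that the amide carbonyl could stabilise charge developing at C7. The forecaster concluded that the net effect on the barrier would be modest.

Next, the energy of the step. The forecaster expected the exchange of cyanate for isocyanate to release energy. It reasoned that the isocyanate would hold a stronger set of bonds than the cyanate with its weak carbon-oxygen single bond. It assumed that the conjugation of the product alkene with the amide would add or subtract little.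

I need a convention before any energy. Here the level is ωB97M-V/def2-TZVP//B3LYP-D3(BJ)/def2-SVP in the gas phase, energies are told in electronic energy and a barrier is measured from the reactant at its lowest located minimum, save where something else is named. The calculation gives a barrier of 21.0 kcal/mol at ωB97M-V/def2-TZVP//B3LYP-D3(BJ)/def2-SVP in the gas phase, in electronic energy, above the reactant at its lowest located minimum. The blind forecast of 22.0 kcal/mol for the barrier in electronic energy above the reactant at its lowest located minimum at ωB97M-V/def2-TZVP//B3LYP-D3(BJ)/def2-SVP in the gas phase was 1.0 kcal/mol too high, which counts as a hit.

Now I keep the geometries and swap the method. One set of structures, the saddle point and the minima on both sides as optimised at B3LYP-D3(BJ)/def2-SVP, gives a barrier in electronic energy above the reactant at its lowest located minimum in the gas phase of 17.2 kcal/mol at B3LYP-D3(BJ)/def2-SVP, 17.3 kcal/mol at B3LYP/6-31G(d), 23.5 kcal/mol at M06-2X/6-311+G(d,p), 20.3 kcal/mol at PBE0-D3(BJ)/def2-SVP and 21.0 kcal/mol at ωB97M-V/def2-TZVP.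

I read each method against the one that made the geometries. With B3LYP-D3(BJ)/def2-SVP as the reference, B3LYP/6-31G(d)//B3LYP-D3(BJ)/def2-SVP moves the barrier, counted from the reactant at its lowest located minimum, by no more than 0.1 kcal/mol, in electronic energy in the gas phase: the two values count as about the same. With B3LYP-D3(BJ)/def2-SVP as the reference, PBE0-D3(BJ)/def2-SVP//B3LYP-D3(BJ)/def2-SVP gives a barrier, counted from the reactant at its lowest located minimum, that is 3.1 kcal/mol higher, in electronic energy in the gas phase. With B3LYP-D3(BJ)/def2-SVP as the reference, M06-2X/6-311+G(d,p)//B3LYP-D3(BJ)/def2-SVP gives a barrier, counted from the reactant at its lowest located minimum, that is 6.3 kcal/mol higher, in electronic energy in the gas phase.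

Last come the continuum media, one at a time. The barrier, counted from the reactant at its lowest located minimum, moves by 0.5 kcal/mol on the way from the gas phase into a conductor-like polarizable continuum model of acetonitrile, at B3LYP-D3(BJ)/def2-SVP, in electronic energy: the two values count as about the same. The barrier, counted from the reactant at its lowest located minimum, falls by 1.2 kcal/mol on the way from the gas phase into the SMD (solvation model based on density) continuum model of acetonitrile, at B3LYP-D3(BJ)/def2-SVP, in electronic energy. Then I turn to the second solvent. The barrier, counted from the reactant at its lowest located minimum, moves by 0.3 kcal/mol on the way from the gas phase into a conductor-like polarizable continuum model of toluene, at B3LYP-D3(BJ)/def2-SVP, in electronic energy: the two values count as about the same. The barrier, counted from the reactant at its lowest located minimum, moves by 0.9 kcal/mol on the way from the gas phase into the SMD (solvation model based on density) continuum model of toluene, at B3LYP-D3(BJ)/def2-SVP, in electronic energy: the two values count as about the same.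

Where does the step lead? It ends at the product. The path closes with a reaction energy of -24.9 kcal/mol at ωB97M-V/def2-TZVP//B3LYP-D3(BJ)/def2-SVP in the gas phase, in electronic energy, between the minima at the two ends of the path. The geometry's own method gives a reaction energy of -28.9 kcal/mol at B3LYP-D3(BJ)/def2-SVP in the gas phase, in electronic energy, between the minima at the two ends of the path. I also note a reaction energy of -26.0 kcal/mol at ωB97M-V/def2-TZVP//B3LYP-D3(BJ)/def2-SVP in the gas phase, in electronic energy, between the reactant and the product, each at its lowest located minimum. The blind forecast of -17.0 kcal/mol for the reaction energy in electronic energy between the reactant and the product, each at its lowest located minimum at ωB97M-V/def2-TZVP//B3LYP-D3(BJ)/def2-SVP in the gas phase was 9.0 kcal/mol too high.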